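At the reactant end of the path, before any bond has started to change, there are two separate molecules. The step as drawn, with its reacting atoms labelled, is `CC[N:9]=[C:5]=[N:10]CC.C[C:2](=[O:3])[OH:7]>>CC[NH:9]/[C:5](=[N:10]/CC)[O:3][C:2](C)=[O:7]`. The step drawn here, read from left to right, is an addition of a carboxylic acid to a carbodiimide over a ring of six, giving the O-acylisourea.

The carbodiimide is diethylcarbodiimide, `CC[N:9]=[C:5]=[N:10]CC`. Its central carbon, C5, is drawn with two double bonds, one to N9 and one to N10, and carries no other atom. Each of these nitrogens bears an ethyl group, attached through its methylene carbon. The two halves of the molecule are alike as drawn, and the labels alone tell N9 from N10. The acid is acetic acid, `C[C:2](=[O:3])[OH:7]`. Its carbon C2 bears a methyl group, a double bond to O3 and a single bond to O7, and O7 carries the hydrogen H7.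

Three drawn changes make up the step: two bonds form and one breaks. N9-H7 forms, C5-O3 forms, and O7-H7 breaks. H7 passes from the oxygen O7 to the nitrogen N9, while the other oxygen of the acid, O3, becomes bound to C5. The oxygen that is doubly bound in the acid is thus the one that ends up on C5, and the oxygen that carries H7 in the acid is the one that gives it up.

The remaining bonds at the reacting atoms are redrawn in the same step. O3-C2 drops to a single bond, and C2-O7 rises to a double bond. N9-C5 drops to a single bond. N10 keeps its ethyl group, and the drawing keeps a double bond between N10 and C5.

The product is `CC/[N:10]=[C:5](/[NH:9]CC)[O:3][C:2](C)=[O:7]`. In it C5 bears three atoms, N9, N10 and O3. N9 bears the former H7, its ethyl group and C5. C2 bears its methyl group, a single bond to O3 and a double bond to O7. O3 now links C5 to C2. Neither the ethyl groups nor the methyl group has a bond drawn as forming or breaking, and each stands on the same atom at both ends of the path.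

Counted from the complex of the two partners, the energies are electronic, at B3LYP-D3(BJ)/def2-SVP in the gas phase; how far a bond has come is measured by the share made of its change in Wiberg bond order from end to end of the path. The barrier comes to 15.6 kcal/mol, the reaction energy to -5.2 kcal/mol. The saddle point has N9-H7 at 1.15 Å (bond order 0.58), C5-O3 at 2.10 Å (bond order 0.23) and O7-H7 at 1.38 Å (bond order 0.29). The 47 steps of its class, computed alike, have a median of 48% for how far the three forming and breaking bonds have come at the saddle point, and eight of ten lie between 43% and 51%; here it is 50% on the mean: this step lies at the upper edge of that span, within a point of its end. Of these steps the half with a reaction energy of -5.9 kcal/mol or under has its saddle points at a median of 47%, the other half at 50%: in this class the bonds have come less far at the saddle points of the more downhill steps; this step is of the less downhill half. Beside two other classes computed alike, from the most downhill on, each with its median reaction energy and the median of how far the bonds have come at its saddle points: 47 steps of the kind an oxidation of a sulfoxide to a sulfone by a peracid: -64.1 kcal/mol, 24%; 179 steps of the kind a [4+2] cycloaddition of an alpha-oxoketene with a carbonyl compound to a 1,3-dioxin-4-one: -23.6 kcal/mol, 23%; this step's own class, 47 steps: -5.9 kcal/mol, 48%. On a next step of this step's class allow for 5 points to either side of the class's median: eight of ten or more of its steps lie within that; less far the more downhill that next step is.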